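Groups on the reacting atoms, read off the drawing. In `C=C[C:8]#[N+:7][O-:3]` a vinyl group sits on C8, and C8 is triple-bonded to N7, which carries O3. Formal charges as drawn: plus on N7, minus on O3. That gives a chain of three atoms, C8, N7 and O3, with its two ends at C8 and O3. In `CN(C)/[CH:1]=[CH:9]/C#N` a carbon-carbon double bond joins C1 and C9. C1 holds a dimethylamino group through its nitrogen, plus one hydrogen. C9 holds a cyano group, plus one hydrogen. The dimethylamino and cyano groups stand trans across the double bond, and this molecule carries no formal charges.

Now the change itself. The two ends of the chain add across the double bond of the second molecule. C8-C9 forms, joining the vinyl-bearing carbon to the cyano-bearing carbon, and O3-C1 forms, joining the oxygen to the carbon with the dimethylamino group. Two bonds form and none is drawn breaking. C9-C1 drops to a single bond, and C8-N7, drawn triple in the starting molecule, is drawn double in the product. The formal charges on N7 and O3 are gone in the product. At the transition state the reacting atoms form a ring of five atoms. The whole step: `C=C[C:8]#[N+:7][O-:3].CN(C)/[CH:1]=[CH:9]/C#N>>C=C[C:8]1=[N:7][O:3][C@@H:1](N(C)C)[C@@H:9]1C#N`.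

The product is `C=C[C:8]1=[N:7][O:3][C@@H:1](N(C)C)[C@@H:9]1C#N`. Its ring has five members, in the sequence C8, N7, O3, C1, C9 and back to C8. The vinyl group stays on C8, now a ring carbon double-bonded to N7, and its own double bond is drawn unchanged. The dimethylamino group stays on C1, the ring carbon bonded to O3. The cyano group stays on C9, the ring carbon between C1 and C8, with its triple bond intact. C1 and C9 each keep their hydrogen and are stereocentres in the drawn product.

For this reaction's class there is a card, counted over 33 reactions that we computed ourselves; as drawn, each is a 1,3-dipolar cycloaddition of a nitrile oxide to an alkene, and each has a path that joins its two ends; all of them pair a nitrile oxide with an (E)-1,2-disubstituted alkene, and vary in the group on the nitrile oxide's carbon and in the (E) group on the beta carbon of the unsaturated nitrile. The level is ωB97M-V/def2-TZVP//B3LYP-D3(BJ)/def2-SVP in the gas phase, the energies are electronic, and a barrier counts from the separated molecules. Eight of ten barriers of the card lie between 10.8 kcal/mol and 21.3 kcal/mol; the median is 14.0 kcal/mol. How far such an estimate carries, the members show: left out in turn and given the median of the others, they are missed by 4.5 kcal/mol on the mean; for 9% of them the estimate lies within two kcal/mol. For this reaction the estimate, the median of the other members, is 15.1 kcal/mol. The barrier from the calculation itself is 10.8 kcal/mol. That lies at the lower edge of the span of the card's middle eight tenths. The estimate missed by 4.3 kcal/mol, too high; that is about as large as the card's mean error of 4.5 kcal/mol. At the saddle point, C8-C9: between 2.04 Å and 2.20 Å in eight of ten of the card's reactions, 2.13 Å by the card's estimate, 2.17 Å in the calculation; O3-C1: between 2.25 Å and 2.45 Å in eight of ten of the card's reactions, 2.31 Å by the card's estimate, 2.47 Å in the calculation. Judged by how far the bond changes have come, the transition state is early.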